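`O=C[C:5]#[N+:6][S-:4].CC[C:8]#[C:2]C(=O)OC`

The bonds to find are C5-C8 and S4-C2, both absent on the left of this reaction and both present on the right: `O=C[C:5]#[N+:6][S-:4].CC[C:8]#[C:2]C(=O)OC>>CC[c:8]1[c:5](C=O)[n:6][s:4][c:2]1C(=O)OC`. As drawn, from left to right, this step is a 1,3-dipolar cycloaddition of a nitrile sulfide to an alkyne.

What are you looking at on the left? Take the nitrile sulfide, `O=C[C:5]#[N+:6][S-:4]`, and read it along its chain. An aldehyde group sits on C5, C5 is triply bonded to N6, and N6 is bonded to S4. As drawn, N6 carries a formal positive charge and S4 a formal negative charge, so the molecule as a whole is neutral. Now take the alkyne, `CC[C:8]#[C:2]C(=O)OC`. Its triple bond is C8-C2, with an ethyl group on C8 and a methyl ester group on C2, so neither alkyne carbon bears a hydrogen.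

Which atoms meet? You have a chain of three atoms, C5, N6 and S4, and the two carbons of the alkyne. The ends of the chain are the atoms that bond: C5 goes to C8 and S4 goes to C2. Look at the pairing as drawn: the carbon with the aldehyde group joins the carbon with the ethyl group, and the sulfur joins the carbon with the ester group.

And what is broken? No connection between two atoms is lost outright. C5-N6 and C8-C2 each remain, drawn triple on the left and as ring bonds on the right.

What is new in the product, `CC[c:8]1[c:5](C=O)[n:6][s:4][c:2]1C(=O)OC`? It has a five-membered ring of S4, N6, C5, C8 and C2, drawn with no formal charges. In that ring, C5 bears the aldehyde group, C8 the ethyl group and C2 the ester group.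

Both barriers count from the separated molecules, at B3LYP-D3(BJ)/def2-SVP in the gas phase, with geometries and harmonic frequencies of that level; in this class two molecules meet at the saddle point. Vibrations keep half a quantum each even at absolute zero: the zero-point energy; its change on the way to the saddle point goes into the barrier. The barrier goes from 3.5 kcal/mol in electronic energy to 4.0 kcal/mol with zero-point energy: by +0.5 kcal/mol. 337 reactions of the class are counted: their median correction is +0.5 kcal/mol, and four of five run from +0.3 kcal/mol to +0.8 kcal/mol. Adding 0.5 kcal/mol to the electronic barrier of each of these reactions gave the one with zero-point energy to within 0.3 kcal/mol in at least four cases in five: the margin to keep. For this reaction the sum is 4.0 kcal/mol, the computed barrier 4.0 kcal/mol: a gap of 0.0 kcal/mol, inside the margin.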